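At the reactant end of the path every bond still stands as drawn on the left of this reaction: `FC(F)(F)c1ccc([C:9]2=[CH:2][CH:1]=[CH:4]C[CH2:3]2)cc1>>FC(F)(F)c1ccc([C:9]2=[CH:3]C[CH2:4][CH:1]=[CH:2]2)cc1`. As drawn, from left to right, this step is a [1,5]-sigmatropic hydrogen shift.

The reactant `FC(F)(F)c1ccc([C:9]2=[CH:2][CH:1]=[CH:4]C[CH2:3]2)cc1` is a six-membered carbon ring that holds two carbon-carbon double bonds, drawn between C9 and C2 and between C1 and C4, with the single bond C2-C1 linking them. The other two ring positions are methylene groups: C3, which carries H3 and another hydrogen, and an unlabelled carbon that joins C3 to C4. The product `FC(F)(F)c1ccc([C:9]2=[CH:3]C[CH2:4][CH:1]=[CH:2]2)cc1` has the same six ring carbons and the same substituent on C9. Its double bonds are drawn between C9 and C3 and between C1 and C2, linked by the single bond C9-C2, and its methylene groups are C4, which now carries the former H3, and the same unlabelled carbon.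

The atoms that take part make up a five-carbon chain running through the ring in the order C3, C9, C2, C1, C4, and the two ends of that chain are also joined through the unlabelled methylene carbon. H3 passes from one end of the chain to the other: H3-C4 forms and H3-C3 breaks. Along the chain the double bonds shift: C3-C9 rises to a double bond, C2-C1 rises to a double bond, C9-C2 drops to a single bond and C1-C4 drops to a single bond.

As for what the reacting atoms bear, C9 carries a phenyl ring, and that phenyl ring has a trifluoromethyl group para to its link to C9. C3, C2, C1 and C4 carry hydrogen alone beside their ring bonds. The substituted carbon C9 is thus an inner atom of the chain, one bond from C3, the carbon that gives up H3, and three bonds along the chain from C4, the carbon that receives it. In the reactant C9 is an end of the two-double-bond unit; in the product it is an inner carbon of that unit. The trifluoromethyl group stands outside the chain, on the phenyl ring.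

A bond's progress is the share made of its change in Wiberg bond order from end to end of the path; the energies, electronic, in the gas phase, at B3LYP-D3(BJ)/def2-SVP, count from the minimum at the reactant end of the path. The barrier comes to 44.5 kcal/mol, the reaction energy to +1.9 kcal/mol. The saddle point has H3-C4 at 1.51 Å (bond order 0.44) and H3-C3 at 1.53 Å (bond order 0.43). The 508 steps of its class, computed alike, have a median of 49% for how far the two forming and breaking bonds have come at the saddle point, and eight of ten lie between 47% and 51%; here it is 50% on the mean: this step lies at the upper edge of that span, within a point of its end. Cut in two at their median reaction energy, -3.4 kcal/mol, these steps stand so: the half with the lower reaction energies has its saddle points at a median of 49%, the other half at 50%: within a point of each other: in this class the two halves do not part; this step is of the half with the higher reaction energies. Three classes computed alike, in the order of their median reaction energies, each with that median and with the median of how far the bonds have come at its saddle points: 120 steps of the kind a 1,3-dipolar cycloaddition of an azomethine imine to an alkene: -37.5 kcal/mol, 31%; 434 steps of the kind a 1,3-dipolar cycloaddition of an azide to an alkene: -21.0 kcal/mol, 35%; this step's own class, 508 steps: -3.4 kcal/mol, 49%. In this step's class the bonds have come within 2 points of the class's median in eight of ten or more of the steps: so much to allow for on a next step of the class.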